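Which groups sit at the reacting atoms? In `N#C[C:2]1=[CH:8]CC[CH:1]=[CH:5]1`, a ring of six atoms, the cyano group stands on C2, an inner carbon of the diene, and C2 is bonded to the diene end C8. The other end, C1, carries only hydrogen, and two methylene groups link C1 and C8 on the far side of the ring. In `C[C:4]#[C:3]C=O`, the aldehyde group stands on C3 and a methyl group on C4.

What do the two structures do to each other? The reaction as drawn is `N#C[C:2]1=[CH:8]CC[CH:1]=[CH:5]1.C[C:4]#[C:3]C=O>>C[C:4]1=[C:3](C=O)[C@@H:1]2CC[C@H:8]1[C:2](C#N)=[CH:5]2`. C8-C4 and C1-C3 form. C8-C2 and C5-C1 drop to single bonds, C3-C4 drops from a triple to a double bond, and C2-C5 rises to a double bond.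

As drawn, from left to right, this step is a Diels-Alder reaction with an alkyne as the dienophile.

Turning an acyl group about its bond to the alkyne carbon can give more than one saddle point, and only one of them is given here, so its barrier is not shown to be the lowest; a check of eight reactions of amide, aldehyde, trifluoromethyl ketone and diester alkynes (b3lyp-d3bj with def2-svp, up to five starts each) found two to four, the two lowest about the same in height on six, close on two.

What might one look for in the structures before any calculation? The forecaster reasoned that the aldehyde group would make the alkyne a good, electron-poor partner. The forecaster thought that the cyano group would leave the diene somewhat electron-poor, and that this would weaken the electronic matching and raise the barrier. The ring was expected to hold the diene in its reactive geometry, and that should help. The forecaster reasoned that alkynes would be more sluggish than alkenes because the linear geometry would have to bend.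

And the energy of the whole step? The forecaster argued that two pi bonds would give way to two sigma bonds, and it expected a strongly exothermic change. The bicyclic skeleton was expected to give back part of that gain. The forecaster assumed that the aldehyde and the cyano group would each stay conjugated with an alkene.

How high is the barrier, then? What follows is electronic energy at ωB97M-V/def2-TZVP on geometries from B3LYP-D3(BJ)/def2-SVP in the gas phase, with each barrier counted from the separated molecules, wherever nothing else is named. The calculation finds a barrier that comes to 19.5 kcal/mol above the separated molecules, in electronic energy at ωB97M-V/def2-TZVP//B3LYP-D3(BJ)/def2-SVP in the gas phase. The blind forecast of 21.0 kcal/mol for the barrier in electronic energy above the separated molecules at ωB97M-V/def2-TZVP//B3LYP-D3(BJ)/def2-SVP in the gas phase came out 1.5 kcal/mol too high, which counts as a hit.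

What happens when the bare electronic energy gives way to other kinds of energy? Zero-point energy is the vibrational energy that a molecule keeps even in its lowest vibrational state. With that term in the count, the saddle point stands at a barrier that comes to 21.2 kcal/mol above the separated molecules, in electronic energy with zero-point energy at ωB97M-V/def2-TZVP//B3LYP-D3(BJ)/def2-SVP in the gas phase. The barrier, counted from the separated molecules, rises by 1.7 kcal/mol when electronic energy with zero-point energy takes the place of electronic energy at B3LYP-D3(BJ)/def2-SVP in the gas phase. Enthalpy brings a barrier that comes to 20.4 kcal/mol above the separated molecules, in enthalpy at ωB97M-V/def2-TZVP//B3LYP-D3(BJ)/def2-SVP in the gas phase. Free energy then brings a barrier that comes to 35.3 kcal/mol above the separated molecules, in free energy (harmonic, 1 atm) at ωB97M-V/def2-TZVP//B3LYP-D3(BJ)/def2-SVP in the gas phase. The barrier, counted from the separated molecules, rises by 15.8 kcal/mol when free energy (harmonic, 1 atm) takes the place of electronic energy at B3LYP-D3(BJ)/def2-SVP in the gas phase. The treatment of the low modes gives a barrier that comes to 35.3 kcal/mol above the separated molecules, in free energy (low modes after Grimme, 1 atm) at ωB97M-V/def2-TZVP//B3LYP-D3(BJ)/def2-SVP in the gas phase. A change of standard state gives a barrier that comes to 33.4 kcal/mol above the separated molecules, in free energy (harmonic, 1 M) at ωB97M-V/def2-TZVP//B3LYP-D3(BJ)/def2-SVP in the gas phase. With both changes in place, the calculation arrives at a barrier that comes to 33.4 kcal/mol above the separated molecules, in free energy (low modes after Grimme, 1 M) at ωB97M-V/def2-TZVP//B3LYP-D3(BJ)/def2-SVP in the gas phase.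

What does the choice of method do to the electronic barrier? Keeping the structures of the saddle point and of the minima on both sides as B3LYP-D3(BJ)/def2-SVP gave them, the barrier in electronic energy above the separated molecules in the gas phase is 11.1 kcal/mol at B3LYP-D3(BJ)/def2-SVP, 9.9 kcal/mol at B3LYP-D3(BJ)/6-31G(d), 18.9 kcal/mol at M06-2X/def2-TZVP, 16.8 kcal/mol at ωB97X-D/def2-SVP and 19.5 kcal/mol at ωB97M-V/def2-TZVP. Each of these can be set beside the method that made the geometries. In electronic energy in the gas phase, the change from B3LYP-D3(BJ)/def2-SVP to B3LYP-D3(BJ)/6-31G(d)//B3LYP-D3(BJ)/def2-SVP lowers the barrier, counted from the separated molecules, by 1.2 kcal/mol. Likewise, in electronic energy in the gas phase, the change from B3LYP-D3(BJ)/def2-SVP to M06-2X/def2-TZVP//B3LYP-D3(BJ)/def2-SVP raises the barrier, counted from the separated molecules, by 7.8 kcal/mol. In the same way, in electronic energy in the gas phase, the change from B3LYP-D3(BJ)/def2-SVP to ωB97X-D/def2-SVP//B3LYP-D3(BJ)/def2-SVP raises the barrier, counted from the separated molecules, by 5.7 kcal/mol.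

What does a surrounding continuum do? Two solvents appear here, each under two models. The barrier, counted from the separated molecules, moves by 1.0 kcal/mol on the way from the gas phase into a conductor-like polarizable continuum model of acetonitrile, at B3LYP-D3(BJ)/def2-SVP, in electronic energy: the two values count as about the same. For the second model of that solvent, the barrier, counted from the separated molecules, rises by 1.8 kcal/mol on the way from the gas phase into the SMD (solvation model based on density) continuum model of acetonitrile, at B3LYP-D3(BJ)/def2-SVP, in electronic energy. Then comes the other solvent, where the barrier, counted from the separated molecules, moves by 0.5 kcal/mol on the way from the gas phase into a conductor-like polarizable continuum model of toluene, at B3LYP-D3(BJ)/def2-SVP, in electronic energy: the two values count as about the same. Its second model completes the set: the barrier, counted from the separated molecules, rises by 2.0 kcal/mol on the way from the gas phase into the SMD (solvation model based on density) continuum model of toluene, at B3LYP-D3(BJ)/def2-SVP, in electronic energy.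

Where does the step lead? The calculation reports a reaction energy of -56.3 kcal/mol between the separate, relaxed molecules of the two sides, in electronic energy at ωB97M-V/def2-TZVP//B3LYP-D3(BJ)/def2-SVP in the gas phase. The blind forecast of -40.0 kcal/mol for the reaction energy in electronic energy between the separate, relaxed molecules of the two sides at ωB97M-V/def2-TZVP//B3LYP-D3(BJ)/def2-SVP in the gas phase came out 16.3 kcal/mol too high. The path itself has a reaction energy of -49.1 kcal/mol between the minima at the two ends of the path, in electronic energy at ωB97M-V/def2-TZVP//B3LYP-D3(BJ)/def2-SVP in the gas phase. The same path also shows a reaction energy of -47.4 kcal/mol between the minima at the two ends of the path, in electronic energy at B3LYP-D3(BJ)/def2-SVP in the gas phase.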